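In `CC(C)[C:1]([O:5][CH2:2][C:7]#[CH:8])=[CH2:3]`, C1 carries an isopropyl group, O5 and, through a double bond, the methylene end C3. O5 leads on to C2, a methylene group joined to C7. C7 and C8 are the two carbons of a terminal triple bond, and C8 bears one hydrogen.

The step as drawn is `CC(C)[C:1]([O:5][CH2:2][C:7]#[CH:8])=[CH2:3]>>CC(C)[C:1](=[O:5])[CH2:3][CH:8]=[C:7]=[CH2:2]`.

As drawn, from left to right, this step is a propargyl Claisen-type [3,3]-sigmatropic rearrangement to an allene.

On the right, C1 is a ketone carbon bound to O5 and C3. C3 is a methylene group between C1 and C8, and C8, C7 and C2 make up the allene.

Which bonds change? C3-C8 forms and O5-C2 breaks. C1-O5 rises to a double bond and C3-C1 drops to a single bond. C2-C7 rises to a double bond, while C7-C8 goes from triple to double as drawn. At the transition state the reacting atoms form a ring of six atoms.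

How high is the saddle point on this path? From which point is the height counted? How far does the number move with the level of theory and with the medium?

Height comes first. Energies are given in electronic energy at ωB97M-V/def2-TZVP//B3LYP-D3(BJ)/def2-SVP in the gas phase, unless something else is named, and a barrier is counted from the reactant at its lowest located minimum. For the climb from `C#CCOC(=C)C(C)C` to the saddle point, the calculation gives a barrier in electronic energy above the reactant at its lowest located minimum at ωB97M-V/def2-TZVP//B3LYP-D3(BJ)/def2-SVP in the gas phase that comes to 31.1 kcal/mol.

From which point is that counted? One molecule reacts here, so no separated partners enter the count. Taken from the minimum at the reactant end of the path, the step has a barrier in electronic energy above the minimum at the reactant end of the path at ωB97M-V/def2-TZVP//B3LYP-D3(BJ)/def2-SVP in the gas phase that comes to 31.1 kcal/mol.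

What happens when the geometries stay and the level changes? On the geometries optimised at B3LYP-D3(BJ)/def2-SVP, the saddle point's and those of the minima on both sides, the barrier in electronic energy above the reactant at its lowest located minimum in the gas phase comes to 26.9 kcal/mol at B3LYP-D3(BJ)/def2-SVP, 26.4 kcal/mol at B3LYP/6-31G(d), 30.3 kcal/mol at M06-2X/6-31G(d) and 31.1 kcal/mol at ωB97M-V/def2-TZVP.

Each of these values can be set against the level of the geometries. In one such comparison, going from B3LYP-D3(BJ)/def2-SVP to B3LYP/6-31G(d)//B3LYP-D3(BJ)/def2-SVP, in electronic energy in the gas phase, moves the barrier, counted from the reactant at its lowest located minimum, by 0.5 kcal/mol, which counts as about the same. Beside that stands a second shift, in which going from B3LYP-D3(BJ)/def2-SVP to M06-2X/6-31G(d)//B3LYP-D3(BJ)/def2-SVP, in electronic energy in the gas phase, raises the barrier, counted from the reactant at its lowest located minimum, by 3.4 kcal/mol.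

What does a surrounding medium do to the height of the saddle point? Acetonitrile comes first, with two continuum models. With one of them, going from the gas phase to a conductor-like polarizable continuum model of acetonitrile at B3LYP-D3(BJ)/def2-SVP, in electronic energy, moves the barrier, counted from the reactant at its lowest located minimum, by 0.0 kcal/mol, which counts as about the same. With the other, going from the gas phase to the SMD (solvation model based on density) continuum model of acetonitrile at B3LYP-D3(BJ)/def2-SVP, in electronic energy, moves the barrier, counted from the reactant at its lowest located minimum, by 0.7 kcal/mol, which counts as about the same.

Toluene is treated in the same two ways. The first model gives this result: going from the gas phase to a conductor-like polarizable continuum model of toluene at B3LYP-D3(BJ)/def2-SVP, in electronic energy, moves the barrier, counted from the reactant at its lowest located minimum, by 0.0 kcal/mol, which counts as about the same. For the second, going from the gas phase to the SMD (solvation model based on density) continuum model of toluene at B3LYP-D3(BJ)/def2-SVP, in electronic energy, moves the barrier, counted from the reactant at its lowest located minimum, by 0.9 kcal/mol, which counts as about the same.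

Where does the step lead, then, once the allene has formed?

The step has a reaction energy in electronic energy between the minima at the two ends of the path at B3LYP-D3(BJ)/def2-SVP in the gas phase that comes to -24.9 kcal/mol.

The step also has a reaction energy in electronic energy between the minima at the two ends of the path at ωB97M-V/def2-TZVP//B3LYP-D3(BJ)/def2-SVP in the gas phase that comes to -23.1 kcal/mol.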